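Two molecules meet here. In `CC(C)/[CH:8]=[S+:9]/[O-:2]`, C8 carries an isopropyl group and one hydrogen and is double-bonded to S9, and S9 carries O2, with the formal positive charge on sulfur and the negative charge on oxygen. In `[CH:3]#[C:1]CCOC(C)=O`, the triple bond joins C1 and C3. C3 carries only a hydrogen. C1 carries a two-carbon chain that ends in the oxygen of an ester group.

Which atoms can join? The ends of the chain of C8, S9 and O2 are C8 and O2, and the ends of the triple bond are C1 and C3. There are two ways of laying one across the other, and each closes a ring of five atoms that holds S9 next to O2. On the substituted carbon at carbon path, C8-C1 forms and O2-C3 forms: `CC(C)/[CH:8]=[S+:9]/[O-:2].CC(=O)OCC[C:1]#[CH:3]>>CC(=O)OCC[C:1]1=[CH:3][O:2][S:9][C@@H:8]1C(C)C`. On the substituted carbon at oxygen path, C8-C3 forms and O2-C1 forms: `CC(C)/[CH:8]=[S+:9]/[O-:2].CC(=O)OCC[C:1]#[CH:3]>>CC(=O)OCC[C:1]1=[CH:3][C@H:8](C(C)C)[S:9][O:2]1`. On both paths C8-S9 drops to a single bond, and a double bond between C1 and C3 stands in the ring.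

Which way round should the alkyne lie? The forecaster reasoned that C8 would be the nucleophilic end of the three-atom unit. It reasoned that the alkyl chain on C1 would push the larger unoccupied orbital coefficient onto C3, which is probably mistaken, as an alkyl group usually does that to the occupied orbital instead. The forecaster thought that C8 would therefore prefer to reach C3, with O2 going to C1. The forecaster argued that C8 on C1 would bring the isopropyl group and the chain onto neighbouring ring atoms, and that C8 on C3 would keep the two groups apart. It thought that the small O2 would tolerate the substituted carbon easily. The forecaster expected that the substituted carbon at oxygen path would have the lower barrier, and it guessed a size for the gap between the two barriers.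

The level is ωB97M-V/def2-TZVP//B3LYP-D3(BJ)/def2-SVP in the gas phase and the energies are given in electronic energy, unless something else is named; a barrier is counted from the separated molecules. The blind forecast that the substituted carbon at oxygen path would have the lower barrier holds: the barrier in electronic energy above the separated molecules at ωB97M-V/def2-TZVP//B3LYP-D3(BJ)/def2-SVP in the gas phase on the substituted carbon at oxygen path, 19.9 kcal/mol, is lower than that on the substituted carbon at carbon path, 23.0 kcal/mol. As for the size of the separation, the blind forecast of 2.5 kcal/mol for the gap by which the substituted carbon at oxygen path would lie below the other, both barriers taken in electronic energy above the separated molecules at ωB97M-V/def2-TZVP//B3LYP-D3(BJ)/def2-SVP in the gas phase, came out 0.6 kcal/mol too small, which counts as a hit.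

What separates the two paths in energy? In the calculation, the barrier in electronic energy above the separated molecules at ωB97M-V/def2-TZVP//B3LYP-D3(BJ)/def2-SVP in the gas phase of the substituted carbon at carbon path lies 3.1 kcal/mol above that of the substituted carbon at oxygen path, and the substituted carbon at oxygen path is favoured over the substituted carbon at carbon path, of the paths computed.

What do the two transition states look like? Each has a ring of five reacting atoms, namely C1, C3, O2, S9 and C8. By bond order is meant the Wiberg bond order in the IAO basis, at B3LYP-D3(BJ)/def2-SVP. On the substituted carbon at carbon path, C8-C1 stands at 33% of its change in bond order at the transition state of the substituted carbon at carbon path, and O2-C3 stands at 29% of its change in bond order. C8-C1 and O2-C3 are about equally far along at the transition state of the substituted carbon at carbon path. Next comes the substituted carbon at oxygen path, where C8-C3 stands at 38% of its change in bond order at the transition state of the substituted carbon at oxygen path, and O2-C1 stands at 21% of its change in bond order. C8-C3 is further along than O2-C1 at the transition state of the substituted carbon at oxygen path.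

How do the two forming bonds compare across the paths? The mean share of their change in bond order that the two forming bonds have made at the transition state of the substituted carbon at oxygen path, 30%, and that at the transition state of the substituted carbon at carbon path, 31%, are about the same. And how evenly do they move? The synchronicity at the transition state of the substituted carbon at oxygen path, 0.72, is smaller than that at the transition state of the substituted carbon at carbon path, 0.95. Where on the path do the saddle points lie? The transition state is early in both paths.

What lies beyond them? The two products are the rings `CC(=O)OCCC1=COS[C@@H]1C(C)C` and `CC(=O)OCCC1=C[C@H](C(C)C)SO1`. The reaction energy in electronic energy between the separate, relaxed molecules of the two sides at ωB97M-V/def2-TZVP//B3LYP-D3(BJ)/def2-SVP in the gas phase on the substituted carbon at carbon path, -53.0 kcal/mol, is higher than that on the substituted carbon at oxygen path, -55.2 kcal/mol.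

One further pair of barriers remains. The barrier in electronic energy above the separated molecules at B3LYP-D3(BJ)/def2-SVP in the gas phase on the substituted carbon at oxygen path, 7.0 kcal/mol, is lower than that on the substituted carbon at carbon path, 11.4 kcal/mol.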